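`Fc1cc(F)cc([C:8]2=[CH:7][CH:2]=[CH:9][C@@H:1]2[SiH3:5])c1>>Fc1cc(F)cc([C:8]2([SiH3:5])[CH:7]=[CH:2][CH:9]=[CH:1]2)c1`

`F[C:8]1=[CH:7][CH:2]=[CH:9][C@H:1]1[SiH3:5]>>F[C:8]1([SiH3:5])[CH:7]=[CH:2][CH:9]=[CH:1]1`

The two reactions shown share their class: either one, taken from left to right as drawn, is a [1,5]-sigmatropic shift of a silyl group around a cyclopentadiene ring.

A single substituent separates the two reactions: C8 bears a 3,5-difluorophenyl group in the 3,5-difluorophenyl member and a fluorine atom in the fluoro member. On the left-hand side of each reaction stands a five-membered carbon ring, running C1, C9, C2, C7, C8 and closing back on C1. C1 is its saturated carbon, and it holds one hydrogen and the silyl group. On the right-hand side stands an isomer of that molecule, in which the silyl group is held by C8. The new bond is Si5-C8, and Si5-C1 is lost. Within the ring, C8-C7 and C2-C9 each drop to a single bond, while C1-C9 and C7-C2 each rise to a double bond. The group that differs between the members therefore sits directly on an atom whose bonds change, on both sides of the reaction. On the left-hand side, its carbon C8 is a doubly bonded ring atom next to C1, the silicon-bearing carbon. On the right-hand side, C8 is the saturated ring carbon, and the varied group shares it with the silyl group.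

The reaction energies compared are electronic ones, for the gas phase; for both members the reaction energy is taken between the reactant and the product, each at its lowest located minimum, right-hand side less left-hand side; lower means more negative or less positive, and a lower member is named only where the two differ by more than 1.0 kcal/mol; at neither level is a structure relaxed again: reactants and products stand as optimised at B3LYP-D3(BJ)/def2-SVP.

At B3LYP-D3(BJ)/def2-SVP the 3,5-difluorophenyl member shows a reaction energy of 7.6 kcal/mol, the fluoro member one of 9.3 kcal/mol, so that the 3,5-difluorophenyl member lies 1.7 kcal/mol lower.

At ωB97M-V/def2-TZVP the reaction energy of the 3,5-difluorophenyl member is 5.4 kcal/mol and that of the fluoro member 8.4 kcal/mol; the difference comes to 3.0 kcal/mol, and the lower value belongs to the 3,5-difluorophenyl member.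

On paper, the fluoro member's reaction forwards and the 3,5-difluorophenyl member's backwards add up to an exchange, whose energy is the fluoro member's reaction energy less the 3,5-difluorophenyl member's.

As the level changes, the 3,5-difluorophenyl member's reaction energy shifts by -2.2 kcal/mol, the fluoro member's by -0.9 kcal/mol; that takes the difference from +1.7 kcal/mol to +3.0 kcal/mol: a change of 1.3 kcal/mol.

For 132 pairs from 107 reactions of the class, the median sizes are 0.9 kcal/mol for the shift of a reaction energy and 0.9 kcal/mol for the change of a difference; in eight pairs out of ten the change stays at 1.6 kcal/mol or less; 112 pairs can be ranked at B3LYP-D3(BJ)/def2-SVP, and at ωB97M-V/def2-TZVP the ranking is unchanged in 106, reversed in none and lost, as too close, in 6; this pair is part of that count.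

For a pair of the class that was not counted, the difference at ωB97M-V/def2-TZVP can be put equal to the one at B3LYP-D3(BJ)/def2-SVP, a rule that is off by 1.6 kcal/mol or less eight times out of ten; the ranking is kept in 106 of 112 ranked pairs; single reaction energies are shifted no more than differences in this class: 0.9 kcal/mol against 0.9 kcal/mol in the median; the 1.6 kcal/mol reflects how the differences scatter, not how accurate either level is.

Held against that rule, this pair's difference changes by 1.3 kcal/mol, within the rule's 1.6 kcal/mol; the ranking is the same both times: the 3,5-difluorophenyl member lies lower at B3LYP-D3(BJ)/def2-SVP and at ωB97M-V/def2-TZVP.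

How often such an estimate holds was counted on some computed cases of the class; for further cases it may hold less often.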